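The bonds to be made and broken can be read off `C[C@H:4]1[CH2:7][C:5](c2ccc([N+](=O)[O-])cc2)=[N:8]1>>C/[CH:4]=[N:8]\[C:5](c1ccc([N+](=O)[O-])cc1)=[CH2:7]`: C7-C4 is the one to break, while C7-C5, N8-C4 and C5-N8 change their order. As drawn, from left to right, this step is a four-electron ring opening of a 1-azetine.

The reactant is a four-membered ring of three carbons and one nitrogen, and the ring runs C4, C7, C5, N8 and back to C4. Its one double bond is C5-N8, drawn between the ring carbon C5 and the ring nitrogen N8. N8 carries no hydrogen and no substituent; its two neighbours are C5 and C4. C4 is a saturated ring carbon that bears a methyl group and one hydrogen, and it is the one stereocentre of the molecule. C7 is the ring methylene, with two hydrogens, and it links C4 to C5. C5 bears a phenyl ring, and that phenyl ring carries a nitro group para to C5. No bond of the phenyl ring or of the nitro group changes as drawn.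

C7-C4 breaks, and the four-membered ring opens. C7-C5 rises to a double bond, N8-C4 rises to a double bond, and C5-N8 drops to a single bond. That leaves an open chain, `[CH2:7]=[C:5](/[N:8]=[CH:4]\C)c1ccc([N+](=O)[O-])cc1`, with two double bonds joined through N8. C7 is now a terminal methylene on C5, which keeps the nitrophenyl group. C4 keeps its methyl group and its hydrogen, and it is no longer a stereocentre. The methyl group and C5 are drawn cis across the new double bond at N8.

On geometries from B3LYP-D3(BJ)/def2-SVP throughout: electronic energies in the gas phase, with barriers from the reactant at its lowest located minimum. At B3LYP/def2-SVP this step's barrier is 39.1 kcal/mol, at B3LYP-D3(BJ)/def2-SVP 38.0 kcal/mol: a move by -1.1 kcal/mol. Over 328 steps of the class, computed alike, that change has a median of -0.3 kcal/mol; its middle eight tenths run from -1.3 kcal/mol to +0.3 kcal/mol: this step lies inside that span. A small median move, -0.3 kcal/mol: on a next step of this class computed alike allow for 1.0 kcal/mol around the barrier at B3LYP/def2-SVP with the median added: so near the sum came to the barrier at B3LYP-D3(BJ)/def2-SVP in eight of ten or more of these steps. For this step the sum is 38.8 kcal/mol and the barrier at B3LYP-D3(BJ)/def2-SVP 38.0 kcal/mol: 0.8 kcal/mol apart, within the allowance.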